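`C[C@H:2]1[CH:3]=[C:8](C2CC2)[CH2:5][N:6]=[N:1]1`

C2-N1 and C5-N6 are the two bonds to break in `C[C@H:2]1[CH:3]=[C:8](C2CC2)[CH2:5][N:6]=[N:1]1>>C/[CH:2]=[CH:3]/[C:8](C1CC1)=[CH2:5].[N:6]#[N:1]`. As drawn, from left to right, this step is a retro-Diels-Alder loss of dinitrogen from a 3,6-dihydropyridazine to a diene. The reactant is a six-membered ring of C2, C3, C8, C5, N6 and N1, with a double bond at C3-C8 and another at N6-N1. C2 is a stereocentre carrying a methyl group and one hydrogen, C3 carries one hydrogen, C8 carries a cyclopropyl group and no hydrogen, and C5 carries two hydrogens. Both C2-N1 and C5-N6 break, and no bond forms between atoms that were unbonded in the reactant. C3-C8 drops to a single bond. C2-C3 rises to a double bond, and C8-C5 rises to a double bond. N6-N1 rises to a triple bond, and N1 and N6 leave as dinitrogen. In the diene, C2, C3, C8 and C5 make a chain of four carbons, with the C2-C3 double bond drawn trans and C5 as the methylene end. Every barrier is taken from the reactant at its lowest located minimum; the level is B3LYP-D3(BJ)/def2-SVP throughout, and the kind of energy is electronic; the geometries are those optimised in the gas phase, and a solvent model enters by single-point energies on them. From the gas phase to a conductor-like polarizable continuum model of toluene this step's barrier goes from 9.7 kcal/mol to 10.8 kcal/mol, a shift of +1.1 kcal/mol with the change of medium. Taking the 345 counted steps of the class together, the barrier shifts by a median of +1.0 kcal/mol, in eight of ten steps by +0.5 kcal/mol to +1.2 kcal/mol; this step is one of the counted; it lies within that span. If a further step of this class is in question, to get the barrier in the conductor-like model of toluene, add 1.0 kcal/mol to the one in the gas phase, the margin being 0.5 kcal/mol (so far does the span reach from its median); the margin tells how well the one medium's barrier can stand in for the other's, nothing on the continuum model's accuracy. For the step at hand, 9.7 kcal/mol plus 1.0 kcal/mol gives 10.7 kcal/mol; the calculation in the conductor-like model of toluene gives 10.8 kcal/mol; the two lie 0.1 kcal/mol apart, inside the margin; with nothing added the gap would be 1.1 kcal/mol.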